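In `C[O:6][C@H:5](C)[CH2:8][NH:3]C>>C[O:6][CH2:8][C@H:5](C)[NH:3]C`, C5-N3 and C8-O6 form, while C5-O6 and C8-N3 break. In this step, as in every member of its class, a carbon-nitrogen bond forms, a carbon-oxygen bond forms, a carbon-nitrogen bond breaks and a carbon-oxygen bond breaks; the members are steps that start from one molecule, all from two public data sets and recomputed here. In the steps of one class the same bonds change and the same ones share an atom; the members have at most 9 non-hydrogen atoms.

What is the starting molecule? It is an open chain, uncharged as drawn, that holds a secondary amine and a methyl ether. N3 bears a methyl group, one hydrogen and the methylene carbon C8. C5 is a stereocentre and bears O6, a methyl group, one hydrogen and C8. O6 bears a methyl group as well as C5, and is the oxygen of a methoxy group.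

What is new in the product? The nitrogen and the oxygen have exchanged their carbons. C5 now bears N3 in place of O6, and C8 now bears O6 in place of N3. The amine nitrogen stands on the stereocentre, and the methoxy group stands on the methylene carbon.

What shape do the reacting atoms take at the saddle point? There they form a ring of four atoms.

In this class one molecule passes through the saddle point; level, geometries and harmonic frequencies: B3LYP-D3(BJ)/def2-SVP, gas phase; both barriers count from the minimum at the reactant end of the path. At absolute zero the vibrations still hold energy, the zero-point energy; its change up to the saddle point corrects the electronic barrier. This step's barrier: 81.9 kcal/mol in electronic energy, 78.1 kcal/mol with zero-point energy; the correction is -3.8 kcal/mol. 104 steps counted for the class: a median correction of -4.0 kcal/mol, four in five between -4.6 kcal/mol and -2.8 kcal/mol; this step's correction lies inside that range. The rule to carry over: electronic barrier less 4.0 kcal/mol gives the barrier with zero-point energy, within 1.2 kcal/mol for at least four in five counted steps. 81.9 kcal/mol less 4.0 kcal/mol leaves 77.9 kcal/mol; computed: 78.1 kcal/mol; the gap, 0.2 kcal/mol, lies inside the margin.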